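Student: The same ylide and the same alkene can join in two orientations; which way round has which barrier, and how far apart do the two come out?

Start with what the drawings show. The dipole `[CH:5]#[N+:6][CH2-:2]` is a chain of three atoms: C5, a carbon with one hydrogen, drawn with a triple bond to the positively charged N6, and behind the nitrogen the methylene carbon C2, which bears the formal negative charge. The alkene `C[C:7](C(F)(F)F)=[CH2:4]` has two unlike ends. C7 carries a methyl group and a trifluoromethyl group and has no hydrogen; C4 is a plain methylene end.

Both orientations close a five-membered ring that keeps a carbon-nitrogen double bond between C5 and N6. On path 2, C5-C7 forms and C2-C4 forms, which gives `C[C@:7]1(C(F)(F)F)[CH:5]=[N:6][CH2:2][CH2:4]1`. On path 1 the dipole is turned round: C5-C4 forms and C2-C7 forms, which gives `C[C@@:7]1(C(F)(F)F)[CH2:4][CH:5]=[N:6][CH2:2]1`. In either product C7 is a ring carbon with four carbon neighbours. In both cases the alkene bond between C4 and C7 is drawn single in the ring.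

What would one say from the structures alone? The forecaster reasoned that C2 should be the nucleophilic end of the dipole, which is probably a mistake: in a simple nitrile ylide that end is usually the nitrile carbon, here C5. It reasoned that the trifluoromethyl group would pull electron density out of the double bond, and that the empty orbital of the alkene should then sit mainly on C4. From those premises the forecaster argued that the best electronic pairing would be C2 with C4, with C5 closing onto C7. It also thought that the slim C5 end should reach the fully substituted C7 with less trouble than the bent methylene end C2 would. The forecaster expected that path 2 would have the lower barrier.

A word on conventions: what follows is electronic energy at ωB97M-V/def2-TZVP on geometries from B3LYP-D3(BJ)/def2-SVP in the gas phase wherever nothing else is named, with each barrier counted from the separated molecules. On the barriers, the blind forecast that path 2 would have the lower barrier does not hold: the barrier in electronic energy above the separated molecules at ωB97M-V/def2-TZVP//B3LYP-D3(BJ)/def2-SVP in the gas phase on path 1, 5.0 kcal/mol, and that on path 2, 5.2 kcal/mol, are about the same. Set side by side, the barrier in electronic energy above the separated molecules at ωB97M-V/def2-TZVP//B3LYP-D3(BJ)/def2-SVP in the gas phase of path 2 and that of path 1 lie 0.2 kcal/mol apart, which counts as about the same. As a verdict, path 1 and path 2 lie too close to name a winner.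

Now look at what the two saddle points are like. For this, charges are IAO charges and bond orders are Wiberg bond orders in the IAO basis, at B3LYP-D3(BJ)/def2-SVP. As to their place along the way, the transition state is early in both paths. On path 2, C5-C7 has covered 22% of the way to its product bond order at the transition state of path 2, and C2-C4 has covered 24% of the way to its product bond order. The calculation's reading of that pair is that C2-C4 and C5-C7 are about equally far along at the transition state of path 2. On path 1, C5-C4 has covered 27% of the way to its product bond order at the transition state of path 1, and C2-C7 has covered 21% of the way to its product bond order.

The charges come next. For the dipole's ends, the two paths are about the same in the charge on C5 and the charge on C2, all at the transition state. The alkene carbons are worth stating one by one. Path 2 shows -0.04 e on C7 at the transition state of path 2 and -0.31 e on C4. Path 1 shows -0.27 e on C4 at the transition state of path 1 and -0.09 e on C7.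

You may also ask how the products compare. For the two rings, the reaction energy in electronic energy between the separate, relaxed molecules of the two sides at ωB97M-V/def2-TZVP//B3LYP-D3(BJ)/def2-SVP in the gas phase on path 2, -76.9 kcal/mol, is higher than that on path 1, -78.5 kcal/mol.

One last check is the level at which the geometries themselves were optimised. There, the barrier in electronic energy above the separated molecules at B3LYP-D3(BJ)/def2-SVP in the gas phase on path 1, 2.0 kcal/mol, and that on path 2, 2.5 kcal/mol, are about the same.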